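`COC(OC)[C:7]1=[CH:8][CH:1]=[CH:2][S:6][C:3]1(C)C`

In the ring as drawn, the saturated carbon C3 carries two methyl groups and is bonded to sulfur S6 and to C7. C7, the neighbour of C3, carries a dimethoxymethyl group, while C8, C1 and C2 carry one hydrogen each. The reaction reads `COC(OC)[C:7]1=[CH:8][CH:1]=[CH:2][S:6][C:3]1(C)C>>COC(OC)[C:7](/[CH:8]=[CH:1]\[CH:2]=[S:6])=[C:3](C)C`. The reactant holds a six-membered ring of five carbon atoms and one sulfur atom, with two double bonds in it. The step drawn here, read from left to right, is a six-electron ring opening of a 2H-thiopyran, in which the bond from sulfur to the saturated ring carbon breaks, to an open-chain thiocarbonyl compound with a cis middle double bond. S6-C3 breaks. S6-C2 rises to a double bond, C3-C7 rises to a double bond and C8-C1 rises to a double bond. C7-C8 drops to a single bond, and C1-C2 drops to a single bond. In the product, C3 and its two methyl groups stand at a double bond to C7, which still carries the dimethoxymethyl group, and C2 is double-bonded to sulfur.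

The saddle point and the minima on both sides were optimised at B3LYP-D3(BJ)/def2-SVP in the gas phase, and every other level below is a single point on those geometries. How high is the barrier to breaking S6-C3? How far apart do the numbers stand when the same saddle point is taken to other levels? And what does the reaction energy come to?

Throughout, energies are given in electronic energy at B3LYP-D3(BJ)/def2-SVP in the gas phase, unless something else is named, and a barrier is counted from the reactant at its lowest located minimum. For the optimised saddle point, the calculation gives a 24.2 kcal/mol barrier in electronic energy above the reactant at its lowest located minimum at B3LYP-D3(BJ)/def2-SVP in the gas phase. A change of basis set alone yields a 24.4 kcal/mol barrier in electronic energy above the reactant at its lowest located minimum at B3LYP-D3(BJ)/def2-TZVP//B3LYP-D3(BJ)/def2-SVP in the gas phase. With that basis set kept and another functional in place, the same saddle point has a 32.4 kcal/mol barrier in electronic energy above the reactant at its lowest located minimum at ωB97M-V/def2-TZVP//B3LYP-D3(BJ)/def2-SVP in the gas phase. The final level brings both another functional and another basis set, and there the saddle point has a 29.9 kcal/mol barrier in electronic energy above the reactant at its lowest located minimum at ωB97X-D/6-311+G(d,p)//B3LYP-D3(BJ)/def2-SVP in the gas phase.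

Now the open-chain product against the ring. The geometry's own level yields a reaction energy of 19.2 kcal/mol in electronic energy between the separate, relaxed molecules of the two sides at B3LYP-D3(BJ)/def2-SVP in the gas phase. The change of basis set yields a reaction energy of 17.5 kcal/mol in electronic energy between the separate, relaxed molecules of the two sides at B3LYP-D3(BJ)/def2-TZVP//B3LYP-D3(BJ)/def2-SVP in the gas phase. The next level has a reaction energy of 23.2 kcal/mol in electronic energy between the separate, relaxed molecules of the two sides at ωB97M-V/def2-TZVP//B3LYP-D3(BJ)/def2-SVP in the gas phase, and the final one has a reaction energy of 20.0 kcal/mol in electronic energy between the separate, relaxed molecules of the two sides at ωB97X-D/6-311+G(d,p)//B3LYP-D3(BJ)/def2-SVP in the gas phase.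

Now the shifts of the barrier, level by level. Going from B3LYP-D3(BJ)/def2-SVP to B3LYP-D3(BJ)/def2-TZVP//B3LYP-D3(BJ)/def2-SVP, in electronic energy in the gas phase, moves the barrier, counted from the reactant at its lowest located minimum, by 0.2 kcal/mol, which counts as about the same. In the same way, going from B3LYP-D3(BJ)/def2-SVP to ωB97M-V/def2-TZVP//B3LYP-D3(BJ)/def2-SVP, in electronic energy in the gas phase, raises the barrier, counted from the reactant at its lowest located minimum, by 8.2 kcal/mol. And for the final level, going from B3LYP-D3(BJ)/def2-SVP to ωB97X-D/6-311+G(d,p)//B3LYP-D3(BJ)/def2-SVP, in electronic energy in the gas phase, raises the barrier, counted from the reactant at its lowest located minimum, by 5.7 kcal/mol.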